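The question is how high the barrier of the step `[F:3][C:6][F:1].CO[C:9]#[C:7]C(F)(F)F>>CO[C:9]1=[C:7](C(F)(F)F)[C:6]1([F:3])[F:1]` stands and what its transition state looks like.

The forecaster pictured the empty orbital of C6 reaching into the pi system of the triple bond as the heart of the barrier. As drawn, from left to right, this step is an addition of a singlet carbene to an alkyne (a cyclopropene forms). Partner A is `[F:3][C:6][F:1]`, which bears F1, F3 and C6, and partner B is `CO[C:9]#[C:7]C(F)(F)F`, which bears C7 and C9. In the drawing, C6 bears F1 and F3, C9 carries the methoxy group and C7 carries the trifluoromethyl group. C9-C7 stands triple on the left of the arrow and double on the right. C6-C9 and C6-C7 are the two new bonds. The product is a three-membered ring.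

The forecaster reasoned that the lone pairs of F1 and F3 would donate strongly into the empty orbital of C6 and raise the barrier. The trifluoromethyl group was thought to push the barrier up as well, while the methoxy donation should pull it back down. From that balance the forecaster inferred a single value for the barrier above the complex of the two partners. The forecaster argued that the methoxy group would push lone-pair density toward C7 and make C7 the nucleophilic end. The trifluoromethyl group should pull some of that density back, but C7 would still be the carbon that the carbene approaches first. The forecaster therefore expected C6-C7 to be clearly the shorter new bond at the transition state, and C6-C9 should be the longer one. The forecaster reasoned that the formation of the ring should be strongly exothermic, so the transition state should come early with both new bonds still long.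

Now to the calculation, starting from the saddle point itself, which has a single imaginary frequency of 387i cm-1. Along the path the bonds change in one stage. The next question is the geometry of the two new bonds. The optimised structure has a C6-C9 distance of 2.02 Å at the transition state, and the forecast of 2.55 Å for C6-C9 came out 0.53 Å too long. The other new bond shows a C6-C7 distance of 2.55 Å; the forecast of 2.15 Å for C6-C7 came out 0.40 Å too short. In the finished ring the calculation has a C6-C9 distance of 1.46 Å at the product end of the path and a C6-C7 distance of 1.46 Å.

For the question of how far the bonds have come, the charges are IAO charges and the bond orders are of Wiberg's kind, in the IAO basis, at B3LYP-D3(BJ)/def2-SVP. The saddle point carries C6-C9 with a bond order of 0.35 at the transition state and C6-C7 with a bond order of 0.28, beside C9-C7 with a bond order of 2.30. The carbene unit keeps F3-C6 with a bond order of 1.09 and C6-F1 with a bond order of 1.10. Measured against the whole change, C6-C9 stands at 35% of its change in bond order, and C6-C7 stands at 27% of its change in bond order. On average the two forming bonds stand at 31% of their change in bond order, with a synchronicity of 0.87 at the transition state. Turning to the motion across the saddle point, C6-C9 makes up 82% of the stretching of the two forming bonds in the imaginary mode, and C6-C7 makes up 18% of the stretching of the two forming bonds in the imaginary mode. The blind forecast that the transition state would be early holds: the transition state is early.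

What passes between the two partners on the way there? Among the frontier orbitals, the gap from the HOMO of partner A to the LUMO of partner B at B3LYP-D3(BJ)/def2-SVP, 8.4 eV, is larger than the gap from the HOMO of partner B to the LUMO of partner A at B3LYP-D3(BJ)/def2-SVP, 5.1 eV. In terms of charge, partner A has taken up 0.04 e of charge at the transition state, and partner B has given up 0.04 e of charge at the transition state.

Energies are the remaining question, and energies are given in electronic energy at ωB97M-V/def2-TZVP//B3LYP-D3(BJ)/def2-SVP in the gas phase and a barrier is counted from the complex of the two partners, unless something else is named. On the cost of reshaping the partners, the electronic distortion energy of partner B at B3LYP-D3(BJ)/def2-SVP in the gas phase, 7.2 kcal/mol, is larger than that of partner A, 0.2 kcal/mol. Against that stands an electronic interaction energy of -4.9 kcal/mol between the two distorted partners at the transition state at B3LYP-D3(BJ)/def2-SVP in the gas phase. Over the whole step the calculation gives a reaction energy of -53.3 kcal/mol at ωB97M-V/def2-TZVP//B3LYP-D3(BJ)/def2-SVP in the gas phase, in electronic energy, between the minima at the two ends of the path. For the climb to the saddle point, with the saddle point and the minima on both sides kept as optimised at B3LYP-D3(BJ)/def2-SVP, the barrier in electronic energy above the complex of the two partners in the gas phase comes to 7.7 kcal/mol at B3LYP-D3(BJ)/def2-SVP, 7.9 kcal/mol at B3LYP/6-31G(d), 7.0 kcal/mol at PBE0-D3(BJ)/def2-TZVP, 12.2 kcal/mol at ωB97X-D/6-311+G(d,p) and 12.8 kcal/mol at ωB97M-V/def2-TZVP. The blind forecast of 13.0 kcal/mol for the barrier in electronic energy above the complex of the two partners at ωB97M-V/def2-TZVP//B3LYP-D3(BJ)/def2-SVP in the gas phase came out 0.2 kcal/mol too high, which counts as a hit.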